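`[CH:3]#[N+:8][NH-:6].COC(=O)[C:2](CO)=[CH2:1]`

Let us draw the ring on the board, colleagues. Five atoms take part: C1, C2, N6, N8 and C3. Three of them come from the small partner `[CH:3]#[N+:8][NH-:6]`, a chain in which C3 carries one hydrogen, N8 in the middle bears the formal positive charge, and N6 at the other end bears one hydrogen and the formal negative charge. The other two come from the alkene `COC(=O)[C:2](CO)=[CH2:1]`. C1 is its methylene end. C2 carries both the methyl ester group and the hydroxymethyl group.

Now we read off the product, `COC(=O)[C@@:2]1(CO)[NH:6][N:8]=[CH:3][CH2:1]1`. C3-C1 forms, and N6-C2 forms, so the chain and the alkene close into a ring of five members. Inside that ring C1-C2 drops to a single bond. C3-N8 is drawn triple in the reactant and double in the product. C2 ends up with four different neighbours, a stereocentre, holding the ester group, the hydroxymethyl group, N6 and C1.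

That is all the drawing tells us, and it leaves us with questions. How long are the two new bonds at the start of the stretch in which the bonds change? Where on that stretch does the transition state lie? How long are the two contacts there, and how much bonding do they carry? How high is the barrier? Do the bond changes come in one stage or in several?

We need two conventions on the board. For the bonding, the bond orders are of Wiberg's kind, in the IAO basis. For the energies, what follows is electronic energy at B3LYP-D3(BJ)/def2-SVP in the gas phase wherever nothing else is named, with each barrier counted from the complex of the two partners.

We start at the reactant end and look at the two open gaps of the ring, the carbon-carbon one and the nitrogen-carbon one. In the calculation, 1% into the stretch of the path in which the bonds change, the electronic energy at B3LYP-D3(BJ)/def2-SVP in the gas phase stands at 2.8 kcal/mol above the complex of the two partners; C3-C1 is 2.63 Å long (bond order 0.09), N6-C2 is 2.75 Å long (0.04).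

Next we walk on to the top of the profile, keeping our eyes on the same two contacts and on the energy beside them. On where that top sits, the transition state comes at 30% of the stretch of the path in which the bonds change, and judged by how far the bond changes have come, the transition state is early. At that place, 30% into the stretch of the path in which the bonds change, the electronic energy at B3LYP-D3(BJ)/def2-SVP in the gas phase stands at 6.9 kcal/mol above the complex of the two partners; C3-C1 is 2.21 Å long (bond order 0.33), N6-C2 is 2.51 Å long (0.17).

Then the question of stages. According to the computed path, along the path the bonds change in one stage.

What remains is the height itself. For the path itself we write down a barrier of 6.9 kcal/mol in electronic energy above the complex of the two partners at B3LYP-D3(BJ)/def2-SVP in the gas phase. On the same geometries, the second method yields a barrier of 8.7 kcal/mol in electronic energy above the complex of the two partners at ωB97M-V/def2-TZVP//B3LYP-D3(BJ)/def2-SVP in the gas phase.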